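`O=[C:2]1N[N:5]=[CH:4]C[NH:1]1`

Notes to self on a pair that differs in one group. The single change is on N1: a hydrogen in `O=[C:2]1[NH:1]C[CH:4]=[N:5]N1`, a methyl group in `C[N:1]1C[CH:4]=[N:5]N[C:2]1=O`. Everything beyond that group is drawn identically. N1 is a reacting atom, and it takes part in two of the bond changes.

Reading the labelled reaction `O=[C:2]1N[N:5]=[CH:4]C[NH:1]1>>O=[C:2]1N[N:5]1[C@H:4]1C[NH:1]1`: the six-membered ring holds N1 bonded to the carbonyl carbon C2 on one side and, through a methylene, to C4 on the other. C4 carries a double bond to N5. In the product N1-C4 forms, giving a three-membered ring of N1, the methylene carbon and C4. C2-N5 forms as well, giving a second three-membered ring of C2, N5 and the neighbouring nitrogen. N1-C2 breaks. The four reacting atoms N1, C2, N5 and C4 make up a ring of four atoms at the transition state. The methyl member does the same thing: `C[N:1]1C[CH:4]=[N:5]N[C:2]1=O>>C[N:1]1C[C@H:4]1[N:5]1N[C:2]1=O`.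

Questions to keep open. What does the methyl group on N1 do to the height of the barrier? How far have the two bonds at N1 come at the saddle point in each member? Does the charge on N1 differ between the two? Where does the step end in energy?

Convention for the energies: what follows is electronic energy at ωB97M-V/def2-TZVP on geometries from B3LYP-D3(BJ)/def2-SVP in the gas phase wherever nothing else is named, with each barrier counted from the minimum at the reactant end of the path. For the barrier the calculation gives a clear statement, going from the hydrogen member to the methyl member lowers the barrier in electronic energy above the minimum at the reactant end of the path at ωB97M-V/def2-TZVP//B3LYP-D3(BJ)/def2-SVP in the gas phase by 3.3 kcal/mol, from 101.3 kcal/mol to 98.0 kcal/mol.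

Now the transition states, and a note on terms: by bond order is meant the Wiberg bond order in the IAO basis, by charge the IAO charge, at B3LYP-D3(BJ)/def2-SVP. The changed group sits on N1. The bond to ask about at the start is the new one, N1-C4. In the calculation at the transition state of the hydrogen member, N1-C4 is further along than N1-C2, and N1-C4 is further along than C2-N5 at the transition state of the hydrogen member. For the other member, N1-C4 is further along than N1-C2 at the transition state of the methyl member, and N1-C4 is further along than C2-N5 at the transition state of the methyl member.

Next the bond that N1 gives up. The calculation gives an N1-C2 distance of 1.76 Å at the transition state of the hydrogen member. The methyl counterpart has an N1-C2 distance of 1.73 Å at the transition state of the methyl member.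

What about the rest of the four-membered ring? The calculation finds that the two members are about the same in the N1-C4 distance, the C2-N5 distance, the charge on C4, the charge on N5 and the charge on C2, all at the transition state. On position along the path, the transition state is central in both members.

The charge on the substituted atom itself is the entry to remember: the charge on N1 at the transition state of the hydrogen member, -0.28 e, is more negative than that at the transition state of the methyl member, -0.12 e.

Where does the step end? According to the calculation, the reaction energy in electronic energy between the minima at the two ends of the path at ωB97M-V/def2-TZVP//B3LYP-D3(BJ)/def2-SVP in the gas phase for the hydrogen member, 68.7 kcal/mol, and that for the methyl member, 69.2 kcal/mol, are about the same.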